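`C[C:3](C)=[CH:5]N.C[CH2:2][CH:8]=O`

Two methyl groups sit on C3, an amino group and a hydrogen sit on C5, and C8 carries the aldehyde oxygen, a hydrogen and C2, the methylene carbon of an ethyl group: `C[C:3](C)=[CH:5]N.C[CH2:2][CH:8]=O>>C[C:3](C)([C@H:5](N)[CH:8]=O)[CH2:2]C`. What changes in this step is this: two carbon-carbon bonds form, a carbon-carbon bond breaks and a carbon-carbon double bond becomes a single bond; the class of this step holds steps that start from two molecules, taken from a public data set and computed anew, that share one pattern of such changes with it. Of a structure only the changing bonds, and which of them have an atom in common, decide on membership; 10 non-hydrogen atoms is the largest member's size. One molecule is an enamine, `C[C:3](C)=[CH:5]N`, whose double bond joins C3 to C5. The other is propanal, `C[CH2:2][CH:8]=O`, with C8 as its aldehyde carbon and a methyl group on C2. Between the two molecules, C2-C3 forms and C8-C5 forms. Inside propanal, C2-C8 breaks, the one bond between the ethyl group and the aldehyde carbon. Inside the enamine, C3-C5 drops to a single bond. At the saddle point C2, C3, C5 and C8 form a ring of four atoms, and its four sides are the four bonds that change. The product, `C[CH2:2][C:3](C)(C)[C@H:5](N)[CH:8]=O`, has four carbon neighbours on C3: the two methyl groups, C5 and the new ethyl group through C2. C5 now bears the amino group, a hydrogen and the aldehyde group through C8, and it is drawn with a defined configuration. In this class two molecules meet at the saddle point; level, geometries and harmonic frequencies: B3LYP-D3(BJ)/def2-SVP; ideal gases, 298.15 K, 1 atm each; barriers count from the separated molecules. From electronic to Gibbs free energy a barrier adds three changes: zero-point energy, thermal enthalpy, and entropy times minus the temperature. A correction of +15.1 kcal/mol leads from this step's barrier of 59.9 kcal/mol in electronic energy to 75.0 kcal/mol in free energy. +15.0 kcal/mol is the entropy term by itself: where two molecules moved and turned freely, one unit does so at the saddle point, and the rest has become vibration. The class is counted over 186 steps: their median correction is +13.8 kcal/mol, and four in five of them fall between +12.2 kcal/mol and +15.2 kcal/mol; the step told here lies inside that range. With 13.8 kcal/mol added, the electronic barrier met the barrier in free energy within 1.6 kcal/mol in at least four of five counted steps; the same serves for a further step of the class. This step's own sum, 73.7 kcal/mol, misses the computed 75.0 kcal/mol by 1.3 kcal/mol: inside the margin.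

How often such an estimate holds was counted on some computed cases of the class; for further cases it may hold less often.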